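`[CH:2]#[N+:7][CH2-:4].COC(=O)c1ccc([C:9]#[C:3]C)cc1`

The bonds to be made and broken stand between C2, C3, C4 and C9 in the reaction as drawn: `[CH:2]#[N+:7][CH2-:4].COC(=O)c1ccc([C:9]#[C:3]C)cc1>>COC(=O)c1ccc([C:9]2=[C:3](C)[CH:2]=[N:7][CH2:4]2)cc1`. The step drawn here, read from left to right, is a 1,3-dipolar cycloaddition of a nitrile ylide to an alkyne. The nitrile ylide `[CH:2]#[N+:7][CH2-:4]` is a chain of three heavy atoms. C2 bears one hydrogen and is triple-bonded to N7, which carries the formal positive charge; N7 is joined to C4, a methylene end with the formal negative charge. The alkyne `COC(=O)c1ccc([C:9]#[C:3]C)cc1` has its triple bond between C3 and C9. C3 bears a methyl group, and C9 bears a benzene ring whose methyl ester group stands para to the alkyne. The drawing pairs the ends of the two molecules in one way: the hydrogen-bearing end of the ylide, C2, meets the methyl-bearing carbon, C3, and the methylene end, C4, meets the ring-bearing carbon, C9. C2-C3 forms and C4-C9 forms, and the drawing marks no bond that breaks. C3-C9, triple in the alkyne, drops to a double bond. New in the product `COC(=O)c1ccc([C:9]2=[C:3](C)[CH:2]=[N:7][CH2:4]2)cc1` is a five-membered ring with one nitrogen, closed through these two bonds and free of formal charges. In that ring C2 bears its hydrogen and a double bond to N7, C3 bears the methyl group, C9 bears the benzene ring, and C4 is a methylene group between N7 and C9. Geometries from B3LYP-D3(BJ)/def2-SVP; on them electronic energies in the gas phase, barriers from the separated molecules. From B3LYP-D3(BJ)/def2-SVP to ωB97M-V/def2-TZVP this step's barrier goes from 7.0 kcal/mol to 9.9 kcal/mol: by +2.9 kcal/mol. The 143 steps of its class computed alike show +2.8 kcal/mol in the median for that change, eight of ten between +2.2 kcal/mol and +3.5 kcal/mol: this step lies inside that span. Take the barrier at B3LYP-D3(BJ)/def2-SVP of a next step computed alike and add the median of its class; the barrier at ωB97M-V/def2-TZVP should lie within 0.7 kcal/mol of that: eight of ten or more of the counted steps lay inside. Left as it stands, this step's 7.0 kcal/mol at B3LYP-D3(BJ)/def2-SVP lies 2.9 kcal/mol from its barrier at ωB97M-V/def2-TZVP; the sum with the median, 9.8 kcal/mol, is 0.1 kcal/mol off, within the allowance. This step belongs to the 143 steps counted.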